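In `C[c:3]1nc[cH:8][n:1][n:9]1` the labelled ring atom C3 carries a methyl group and is bonded to N9 and to an unlabelled ring nitrogen, while C8 carries a hydrogen and is bonded to N1 and to an unlabelled ring carbon. N1 and N9 are bonded to each other, so C3, N9, N1 and C8 form an unbroken chain of ring atoms. In `[CH:4]#[C:2]Cc1ccccc1Cl` the triple bond joins C4, the terminal carbon with its hydrogen, to C2, which carries a methylene group; that methylene group is attached to a benzene ring with a chlorine atom on the neighbouring ring carbon.

The step is drawn as `C[c:3]1nc[cH:8][n:1][n:9]1.Clc1ccccc1C[C:2]#[CH:4]>>C[c:3]1nc[cH:8][c:2](Cc2ccccc2Cl)[cH:4]1.[N:1]#[N:9]`. The drawing pairs the methyl-bearing C3 with the terminal C4, and C8 with the substituted C2: C3-C4 and C8-C2 form, C3-N9 and N1-C8 break, and N1 and N9 depart as `N#N`. In `C[c:3]1[cH:4][c:2](Cc2ccccc2Cl)[cH:8]cn1` the methyl group on C3 and the methylene group on C2 are separated by C4. The step drawn here, read from left to right, is a Diels-Alder reaction of a triazine or pyridazine with an alkyne in which dinitrogen leaves in the same kinetic step. From the saddle point the path followed at this level leads down to the aromatic ring and dinitrogen; at the bicyclic adduct's geometry, far below the saddle point, it crosses a nearly flat shelf, falling only a little, without stopping at a minimum: on this path cycloaddition and loss of dinitrogen are one step.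

The place of the transition state and the sequence of the bond changes remain open. For all that comes next, energies are given in electronic energy at B3LYP-D3(BJ)/def2-SVP in the gas phase and a barrier is counted from the complex of the two partners, unless something else is named. The bond orders are of Wiberg's kind, in the IAO basis and the charges are IAO charges.

Where does the transition state lie? 14% of the stretch of the path in which the bonds change lies before the transition state. The atoms to look at there are C3 and C8, with their bonds to C4, C2, N9 and N1: once 14% of the stretch of the path in which the bonds change lies behind, the electronic energy at B3LYP-D3(BJ)/def2-SVP in the gas phase has come to 28.7 kcal/mol above the complex of the two partners; C3-C4 measures 2.14 Å (bond order 0.35), C8-C2 measures 2.20 Å (0.33), C3-N9 measures 1.39 Å (1.20), N1-C8 measures 1.38 Å (1.27). The calculation puts the saddle point at a barrier of 28.7 kcal/mol in electronic energy above the complex of the two partners at B3LYP-D3(BJ)/def2-SVP in the gas phase, and beside it stands a barrier of 29.9 kcal/mol in electronic energy above the complex of the two partners at ωB97M-V/def2-TZVP//B3LYP-D3(BJ)/def2-SVP in the gas phase.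

How far have the four forming and breaking bonds moved at that saddle point? At the transition state the four forming and breaking bonds stand, on average, at 20% of their change in bond order; under 40% counts as early and over 60% as late, so it is early; the per cent of the stretch measures something else, the place on the way.

C3 and C8 are each the site of one forming and one breaking bond. Do C3-C4 and C8-C2 change together or one after the other? Along the path C3-C4 and C8-C2 change together. How do these two compare at the transition state itself? At the transition state, C3-C4 and C8-C2 are about equally far along. And how does C3-N9 stand against C3-C4 along the path? Along the path C3-N9 lags behind C3-C4. How does N1-C8 stand against C8-C2? Along the path C8-C2 changes before N1-C8. How do C3-N9 and N1-C8 compare at the transition state? C3-N9 and N1-C8 are about equally far along at the transition state. The path runs in two stages through a single transition state, with no minimum between them.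

C3 and C8 are the atoms to look at once more: once 98% of the stretch of the path in which the bonds change lies behind, the electronic energy at B3LYP-D3(BJ)/def2-SVP in the gas phase has come to 61.8 kcal/mol below the complex of the two partners; C3-C4 measures 1.42 Å (bond order 1.31), C8-C2 measures 1.41 Å (1.32), C3-N9 measures 2.33 Å (0.08), N1-C8 measures 2.35 Å (0.08). At 98% of that stretch the path is not yet at its end: the energy there lies 30.2 kcal/mol above the minimum at the product end of the path. The calculation gives a reaction energy of -92.0 kcal/mol in electronic energy between the minima at the two ends of the path at B3LYP-D3(BJ)/def2-SVP in the gas phase.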